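Which bonds have to be made and broken in `CC[S+:7]([CH2:4][CH3:3])[CH-:6]c1ccc(C#N)cc1>>[CH2:3]=[CH2:4].CC[S:7][CH2:6]c1ccc(C#N)cc1`?

One bond has to be made, H3-C6, and two have to be broken, H3-C3 and C4-S7. The step drawn here, read from left to right, is an alpha',beta elimination of a free sulfonium ylide over five centres, the ylide carbon taking the beta hydrogen, giving an alkene and a sulfide. On the left stands one molecule, the ylide `CC[S+:7]([CH-:6]c1ccc(C#N)cc1)[CH2:4][CH3:3]`. S7 carries the formal positive charge and has three carbon neighbours: C4, C6 and the methylene carbon of an unlabelled ethyl group. C4 and C3 make up a second ethyl group, with C4 as its methylene carbon and C3 as its methyl carbon, and H3 is one of the three hydrogens on C3. C6 carries the formal negative charge, one hydrogen and a benzene ring, and that ring bears a cyano group para to C6. On the right stand two neutral molecules. C3 and C4 make up ethene, `[CH2:3]=[CH2:4]`, where C3-C4 rises to a double bond and each carbon bears two hydrogens. The other molecule is the sulfide `CC[S:7][CH2:6]c1ccc(C#N)cc1`, in which S7 has two carbon neighbours, C6 and the unlabelled ethyl group. C6 is a methylene carbon there, bearing the former H3 and one other hydrogen, and it stands between S7 and the ring.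

The two levels differ in how the energy is computed, not in the structures: the geometries are those of B3LYP-D3(BJ)/def2-SVP; the energies are electronic, in the gas phase; by reaction energy is meant the difference between the separate, relaxed molecules of the two sides. For this step the calculation gives a reaction energy of -19.8 kcal/mol at B3LYP/def2-SVP and of -15.6 kcal/mol at B3LYP-D3(BJ)/def2-SVP; that is a shift of +4.2 kcal/mol. Over 62 counted steps of this class, the median shift is +7.5 kcal/mol, with eight of ten between +5.4 kcal/mol and +10.6 kcal/mol; not among those counted, this step lies under that span. With a further step of this class in hand, add 7.5 kcal/mol to its reaction energy at B3LYP/def2-SVP to estimate the one at B3LYP-D3(BJ)/def2-SVP, give or take 3.1 kcal/mol, as far as that span reaches from the median; such a margin covers the move from one level to the other and says nothing of the error left at the second. For this step the rule yields -19.8 kcal/mol plus 7.5 kcal/mol, that is -12.3 kcal/mol; the value computed at B3LYP-D3(BJ)/def2-SVP is -15.6 kcal/mol, a gap of 3.3 kcal/mol, outside the margin; without the median shift the two values lie 4.2 kcal/mol apart.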